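`C[N+:8](=[CH2:9])[CH2-:1].CO[C:6](C)=[CH2:3]>>CO[C@@:6]1(C)[CH2:1][N:8](C)[CH2:9][CH2:3]1`

`C/[N+:8]([CH2-:1])=[CH:9]/[C:2](C)=O.CO[C:6](C)=[CH2:3]>>CO[C@@:6]1(C)[CH2:1][N:8](C)[C@H:9]([C:2](C)=O)[CH2:3]1`

The pair shown is made of two reactions of a single class: each time, from left to right as drawn, a 1,3-dipolar cycloaddition of an azomethine ylide to an alkene.

Both members have the same alkene on the left-hand side: C3 is a methylene end, doubly bonded to C6, and C6 carries a methyl and a methoxy group. Beside it in both stands an azomethine ylide, in which N8 bears a methyl group and a formal positive charge, is singly bonded to C1, a methylene carbon with a formal negative charge, and is doubly bonded to C9. The right-hand side of each member is one neutral molecule with a five-membered ring of C1, N8, C9, C3 and C6. The new bonds are C9-C3 and C1-C6. C3-C6 drops to a single bond, and the double bond between C9 and N8 on the left-hand side is a single bond on the right-hand side. The changed group sits on C9: the hydrogen member has a hydrogen there, the acetyl member an acetyl group, joined through its carbonyl carbon C2. C9 is an atom whose bonds change, and the group stands directly on it on both sides; on the right-hand side this is the ring carbon between N8 and C3.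

Either member's reaction energy is a difference between the separate, relaxed molecules of the two sides: right-hand side less left-hand side; structures are not part of the comparison: reactants and products are those optimised at B3LYP-D3(BJ)/def2-SVP for both levels; what is compared throughout is the electronic reaction energy in the gas phase; lower means more negative or less positive, and a lower member is named only where the two differ by more than 1.0 kcal/mol.

The hydrogen member has a reaction energy of -62.7 kcal/mol at B3LYP-D3(BJ)/def2-SVP, the acetyl member one of -43.8 kcal/mol; the two differ by 18.9 kcal/mol, with the hydrogen member the lower.

At ωB97M-V/def2-TZVP the reaction energy of the hydrogen member is -67.7 kcal/mol and that of the acetyl member -50.0 kcal/mol; the difference comes to 17.7 kcal/mol, and the lower value belongs to the hydrogen member.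

The difference, the acetyl member's reaction energy less the hydrogen member's, is itself a reaction energy: that of a formal exchange, the acetyl member's reaction run forwards and the hydrogen member's run backwards.

On going from B3LYP-D3(BJ)/def2-SVP to ωB97M-V/def2-TZVP the reaction energy of the hydrogen member shifts by -5.0 kcal/mol, the one of the acetyl member by -6.2 kcal/mol; the difference was +18.9 kcal/mol and becomes +17.7 kcal/mol: a change of 1.2 kcal/mol.

For this class the count runs over 603 pairs, which draw on 487 reactions: 0.8 kcal/mol is the median size of a difference's change, 6.5 kcal/mol that of a reaction energy's shift; in eight pairs out of ten the change is 1.4 kcal/mol or less; ranking is possible at B3LYP-D3(BJ)/def2-SVP for 488 pairs: at ωB97M-V/def2-TZVP the ranking comes out the same in 442, opposite in 2, too close to call in 44; the pairs counted for the class include this pair.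

Looking ahead to the next pair of this class, the difference at B3LYP-D3(BJ)/def2-SVP serves as the estimate at ωB97M-V/def2-TZVP, to within 1.4 kcal/mol eight times out of ten; in 442 of the 488 ranked pairs the lower member stays the same; for a single reaction energy the median shift is 6.5 kcal/mol: at least twice a difference's 0.8 kcal/mol; the counts compare one setting with the other and give no verdict on either level.

Carried over unchanged, this pair's difference would be off by 1.2 kcal/mol, within the 1.4 kcal/mol allowed; the ranking is the same both times: the hydrogen member lies lower at B3LYP-D3(BJ)/def2-SVP and at ωB97M-V/def2-TZVP.

How often such an estimate holds was counted on some computed cases of the class; for further cases it may hold less often.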